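Here is today's step, and I want you to read it before anything else: `FC(F)(F)[C:1]#[CH:8].N#CCO[BH:4]OCC#N>>N#CCO[B:4](OCC#N)[C:1](C(F)(F)F)=[CH2:8]`. Which bonds have to be made and broken? C1-B4 forms, C8-H4 forms, and B4-H4 breaks. Now read the right-hand side: B4 is bonded to C1, the carbon that carries the trifluoromethyl group, and the former H4 is bonded to C8, the terminal carbon. C1-C8 is drawn triple on the left and double on the right. The step drawn here, read from left to right, is a hydroboration of an alkyne by a free monomeric borane, boron and hydrogen adding to one side over four centres.

What do you want to know now? How high is the saddle point of this step, and how far does that number differ from one level to another? And where were the structures found? The saddle point and the minima on both sides were optimised at B3LYP-D3(BJ)/def2-SVP, and each other level you meet today is a single point on those geometries. Here the level is B3LYP-D3(BJ)/def2-SVP in the gas phase, energies are told in electronic energy and a barrier is measured from the complex of the two partners, save where something else is named.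

Start with the geometry's own level. For the climb to the saddle point, the calculation gives a barrier of 36.0 kcal/mol at B3LYP-D3(BJ)/def2-SVP in the gas phase, in electronic energy, above the complex of the two partners. The path from end to end comes with a -49.9 kcal/mol reaction energy at B3LYP-D3(BJ)/def2-SVP in the gas phase, in electronic energy, between the minima at the two ends of the path.

Now keep the geometries and move on. What does the saddle point cost next? This single point yields a barrier of 36.9 kcal/mol at M06-2X/def2-TZVP//B3LYP-D3(BJ)/def2-SVP in the gas phase, in electronic energy, above the complex of the two partners. Beside it stands a -46.8 kcal/mol reaction energy at M06-2X/def2-TZVP//B3LYP-D3(BJ)/def2-SVP in the gas phase, in electronic energy, between the minima at the two ends of the path. And the shift against the geometry's own level? From B3LYP-D3(BJ)/def2-SVP to M06-2X/def2-TZVP//B3LYP-D3(BJ)/def2-SVP the barrier, counted from the complex of the two partners, moves by 0.9 kcal/mol: the two values count as about the same; both barriers are in electronic energy in the gas phase.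

One more single point remains on those geometries. What do you read there? Here the saddle point comes out with a barrier of 32.8 kcal/mol at PBE0-D3(BJ)/def2-TZVP//B3LYP-D3(BJ)/def2-SVP in the gas phase, in electronic energy, above the complex of the two partners. Beside it you have a -51.8 kcal/mol reaction energy at PBE0-D3(BJ)/def2-TZVP//B3LYP-D3(BJ)/def2-SVP in the gas phase, in electronic energy, between the minima at the two ends of the path. And the shift this time? From B3LYP-D3(BJ)/def2-SVP to PBE0-D3(BJ)/def2-TZVP//B3LYP-D3(BJ)/def2-SVP the barrier, counted from the complex of the two partners, falls by 3.2 kcal/mol; both barriers are in electronic energy in the gas phase.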